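What does this step do to its atoms, `Clc1ccccc1[CH2:6][C:3]Cl>>Clc1ccccc1/[CH:6]=[CH:3]/Cl`, and what does it come to between its two sides?

Begin with what the drawing puts on the reacting atoms. C3 carries one chlorine atom, and C6 carries a benzene ring that bears a second chlorine atom on the ring carbon next to the point of attachment.

The step drawn here, read from left to right, is a 1,2-shift of hydrogen in a singlet carbene.

On the left stands `Cl[C:3][CH2:6]c1ccccc1Cl`, a neutral molecule with no formal charges. Its C3 is the carbene carbon, drawn with two bonds and no hydrogen. Its C6 is a methylene carbon with two hydrogens, and one of these is named H6.

On the right stands `Cl/[CH:3]=[CH:6]/c1ccccc1Cl`, an isomer of the reactant and an alkene, drawn as the trans isomer with the chlorine on C3 and the ring on C6 on opposite sides of the double bond.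

One bond is new on the product side: C3-H6 forms. One bond is gone: C6-H6 breaks. The bond C6-C3, drawn single on the left, rises to a double bond on the right. Counting bond orders, C3 has two bonds in the carbene and four in the alkene, whereas C6 has four on each side.

The level is B3LYP-D3(BJ)/def2-SVP in the gas phase, for geometries and harmonic frequencies too; throughout this class one molecule becomes another; both reaction energies are taken between the reactant and the product, each at its lowest located minimum, the reactant side's energy being taken off the product side's. For this step the calculation gives a reaction energy of -62.5 kcal/mol in electronic energy and of -60.9 kcal/mol with zero-point energy: its correction is +1.6 kcal/mol. With the count of molecules unchanged no vibration is won from free motion or lost to it; each vibration holds zero-point energy even at absolute zero, and the correction comes from how stiff the vibrations are on either side. Over all 14,077 computed steps in which one molecule becomes another, whatever their class, none larger than 26 non-hydrogen atoms, around a median of 0.0 kcal/mol, four in five of the corrections lie from -0.9 kcal/mol to +1.8 kcal/mol; where no class is known, nothing is added to the electronic reaction energy; keep a margin of 1.8 kcal/mol. Among 117 counted steps of this class the median correction is +1.6 kcal/mol; +0.8 kcal/mol to +2.0 kcal/mol holds four in five; this step's own correction lies inside that range. To estimate the reaction energy with zero-point energy of a further step of this class, add 1.6 kcal/mol to its electronic reaction energy and allow 0.8 kcal/mol (how far that range reaches from its median); the two margins come from how far the corrections scatter; the error of the level itself is in neither. Worked on this step, the rule by the count of molecules keeps -62.5 kcal/mol; computed: -60.9 kcal/mol; 1.6 kcal/mol apart, inside the count's margin of 1.8 kcal/mol. With the class's median, -62.5 kcal/mol plus 1.6 kcal/mol, the estimate for this step, -60.9 kcal/mol, meets the computed value to the tenth; here the class's rule comes nearer.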